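Look at the two molecules with nothing but the drawing in front of you. The forecaster pictured a three-membered ring opening while a new carbon-carbon bond is made and a proton shifts across, all through one cyclic array of atoms. Before we follow that thought, let us fix the names: partner A is `CO[C:3]1([OH:2])[CH2:7]O1`, which bears H2, O2, C3 and C7, and partner B is `[CH2:8]=[O:9]`, which bears C8 and O9. The whole change reads `CO[C:3]1([OH:2])O[CH2:7]1.[O:9]=[CH2:8]>>CO[C:3](O[CH2:7][CH2:8][OH:9])=[O:2]`.

What can you read off the drawing yourself? In the small ring, C3 carries a methoxy group, the hydroxyl group with O2 and H2, the ring oxygen and the methylene carbon C7. On the way to the product C7-C3 breaks. C7-C8 forms. O2-H2 breaks and O9-H2 forms. The product `CO[C:3](=[O:2])O[CH2:7][CH2:8][OH:9]` is an open chain in which C3 sits among three oxygen atoms and the hydroxyl group now stands at the far end, on O9. The reacting atoms H2, O2, C3, C7, C8 and O9 close a ring of six at the saddle point.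

How did the forecaster argue from there? It reasoned that the opening of the small ring and the making of a carbonyl group from a hydroxyl group should make the step run strongly toward the product. It thought that this would pull the proton transfer toward the reactant side. The forecaster argued that the hydroxyl oxygen would keep its proton until carbonyl character had developed at C3, so H2 was expected to lie closer to O2 than to O9. The forecaster judged the carbon-carbon changes to be the demanding part, since cutting one bond between saturated carbons while making another to an aldehyde carbon should cost more than a hydrogen shift. It reasoned that the oxygen substituents on C3 and the opening of the ring would help, and that the barrier should therefore stay below that of an unassisted ring cleavage of a carbocycle. Weighing the proton against the carbon skeleton, the forecaster concluded that the transition state would be central.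

Now to the calculation, and you start with geometry. Where does the proton sit? At the outset the optimised structures have O2-H2 at 0.98 Å at the reactant end of the path, and at the top of the path O2-H2 at 1.10 Å at the transition state. The forecast of 1.10 Å for O2-H2 came out exactly right, which counts as a hit. On the other side of the same proton, the saddle point shows O9-H2 at 1.33 Å. For this contact, the forecast of 1.40 Å for O9-H2 came out 0.07 Å too long, which counts as a hit. The carbon skeleton at the same point has C7-C3 at 1.77 Å and C7-C8 at 2.12 Å. What moves in the reactive mode? The structure has a single imaginary frequency of 779i cm-1, and O9-H2 makes up 54% of the stretching of the four forming and breaking bonds in the imaginary mode.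

How high is the climb? One convention comes in here: energies are given in electronic energy at ωB97M-V/def2-TZVP//B3LYP-D3(BJ)/def2-SVP in the gas phase, unless something else is named, and a barrier is counted from the separated molecules. The two partners reach the saddle point over a barrier of 23.3 kcal/mol in electronic energy above the separated molecules at ωB97M-V/def2-TZVP//B3LYP-D3(BJ)/def2-SVP in the gas phase. As to the height, the blind forecast of 28.0 kcal/mol for the barrier in electronic energy above the separated molecules at ωB97M-V/def2-TZVP//B3LYP-D3(BJ)/def2-SVP in the gas phase came out 4.7 kcal/mol too high.

The last question is how far the bonds have come. You need one more definition: bond orders are Wiberg bond orders in the IAO basis and charges are IAO charges, at B3LYP-D3(BJ)/def2-SVP. In the skeleton, C7-C3 stands at 50% of its change in bond order at the transition state, and C7-C8 stands at 40% of its change in bond order. For the proton, O2-H2 stands at 32% of its change in bond order, and O9-H2 stands at 32% of its change in bond order. Over the whole set, on average the four forming and breaking bonds stand at 38% of their change in bond order. On the position of the saddle point along the path: the blind forecast that the transition state would be central does not hold: this is an early transition state.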